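`CC(C)(C)[C:9](/[CH:1]=[CH:6]\[O:3][C:2](C)=O)=[O:5]>>CC(C)(C)/[C:9](=[CH:1]/[CH:6]=[O:3])[O:5][C:2](C)=O` and `C[C:2](=O)[O:3]/[CH:6]=[CH:1]\[C:9](c1ccncc1)=[O:5]>>C[C:2](=O)[O:5]/[C:9](c1ccncc1)=[CH:1]\[CH:6]=[O:3]`.

The pair shown is made of two reactions of a single class: from left to right as drawn, a 1,5-shift of an acyl group between the two oxygens of an enol ester of a 1,3-dicarbonyl compound each time.

One thing separates the two drawings: the group on C9. The tert-butyl member carries a tert-butyl group there, and the 4-pyridyl member a 4-pyridyl ring, joined through the ring carbon opposite the nitrogen. On the left-hand side of each reaction stands the enol ester: an acetyl group, with C2 as its carbonyl carbon, sits on O3, O3 sits on C6, and C9 is a ketone carbon carrying O5. On the right-hand side the acetyl group sits on O5, and C6 is an aldehyde carbon carrying O3. Both reactions have the same bond changes, so I write them down once. The right-hand side has the new O5-C2 bond, and O3-C2 is lost. C9-C1 rises to a double bond and C6-O3 rises to a double bond, while C1-C6 drops to a single bond and O5-C9 drops to a single bond. On both sides the changed group sits directly on C9, itself an atom whose bonds change; C2, O3 and C6 lie further off.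

Structures are not part of the comparison: reactants and products are those optimised at B3LYP-D3(BJ)/def2-SVP for both levels; only the level changes; the reaction energies stay electronic and in the gas phase; one definition serves both members: right-hand side less left-hand side, taken between the reactant and the product, each at its lowest located minimum; reaction energies are ranked with their signs, the more negative being the lower, and not ranked at 1.0 kcal/mol or less apart.

Taken at M06-2X/def2-TZVP, the reaction energy is 1.3 kcal/mol in the tert-butyl member's case and 2.3 kcal/mol in the 4-pyridyl member's; the two differ by 1.0 kcal/mol: too close to call.

For the reaction energy at ωB97M-V/def2-TZVP the calculation returns 1.2 kcal/mol for the tert-butyl member and 2.4 kcal/mol for the 4-pyridyl member; the difference comes to 1.2 kcal/mol, and the lower value belongs to the tert-butyl member.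

The difference, the 4-pyridyl member's reaction energy less the tert-butyl member's, is itself a reaction energy: that of a formal exchange, the 4-pyridyl member's reaction run forwards and the tert-butyl member's run backwards.

The shifts from M06-2X/def2-TZVP to ωB97M-V/def2-TZVP are -0.1 kcal/mol (the tert-butyl member) and +0.1 kcal/mol (the 4-pyridyl member); that takes the difference from +1.0 kcal/mol to +1.2 kcal/mol: a change of 0.2 kcal/mol.

The count for this class covers 310 pairs built from 234 reactions: a pair's difference changes by a median of 0.2 kcal/mol, against 0.1 kcal/mol for a reaction energy alone, both as sizes; in eight pairs out of ten the change is 0.3 kcal/mol or less; 93 pairs can be ranked at M06-2X/def2-TZVP, and at ωB97M-V/def2-TZVP the ranking is unchanged in 84, reversed in none and lost, as too close, in 9; this pair was itself counted.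

For a pair of the class that was not counted, the difference at M06-2X/def2-TZVP serves as the estimate at ωB97M-V/def2-TZVP, to within 0.3 kcal/mol eight times out of ten; the ranking is kept in 84 of 93 ranked pairs; single reaction energies are shifted no more than differences in this class: 0.1 kcal/mol against 0.2 kcal/mol in the median; agreement between the two settings is counted; the accuracy of either level is a separate matter.

Carried over unchanged, this pair's difference would be off by 0.2 kcal/mol, within the 0.3 kcal/mol allowed; no ranking can be given at M06-2X/def2-TZVP; at ωB97M-V/def2-TZVP the tert-butyl member is the lower.

How often such an estimate holds was counted on some computed cases of the class; for further cases it may hold less often.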